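All four paths you will meet today start from the same two molecules: the diene `FC(F)(F)[C:8]([CH:5]=[CH2:9])=[CH2:7]` and the aldehyde `c1cc(C[CH:6]=[O:1])ccn1`. Look at the diene. C8 carries the trifluoromethyl group, C7 and C9 are its two methylene ends, and C5 stands between C8 and C9. Now the aldehyde: C6 is double-bonded to O1, and a methylene links C6 to a pyridine ring. Every path adds that carbon-oxygen double bond across the two ends of the diene. Two bonds form and a six-membered ring closes.

So where is the fork? Here is one way as drawn: `FC(F)(F)[C:8]([CH:5]=[CH2:9])=[CH2:7].c1cc(C[CH:6]=[O:1])ccn1>>FC(F)(F)[C:8]1=[CH:5][CH2:9][C@H:6](Cc2ccncc2)[O:1][CH2:7]1`. Read the labels. C9-C6 forms and C7-O1 forms, and this pairing goes by the name para. Here is the other way: `FC(F)(F)[C:8]([CH:5]=[CH2:9])=[CH2:7].c1cc(C[CH:6]=[O:1])ccn1>>FC(F)(F)[C:8]1=[CH:5][CH2:9][O:1][C@H:6](Cc2ccncc2)[CH2:7]1`. Now C7-C6 forms and C9-O1 forms, and this pairing goes by the name meta. Whichever pairing you take, C6-O1 drops to a single bond, C8-C7 and C9-C5 drop to single bonds, and C5-C8 rises to a double bond.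

Each pairing then comes in two shapes, endo and exo. Compare `FC(F)(F)[C:8]1=[CH:5][CH2:9][C@H:6](Cc2ccncc2)[O:1][CH2:7]1`, the endo para product, with `FC(F)(F)[C:8]1=[CH:5][CH2:9][C@@H:6](Cc2ccncc2)[O:1][CH2:7]1`, the exo para product: the drawn structures are mirror images, but the handedness drawn at C6 is arbitrary, as each path gives both enantiomers. That leaves you three questions. Does the choice of pairing change the barrier? Does endo against exo change it? Which of the four paths has the lowest barrier?

Let us walk to each transition state. On every path the reacting atoms form a ring of six atoms. What are the two forming distances there? Keep your eye on the labels, as para and meta pair different atoms. The optimised structures give 2.07 Å for C9-C6 and 1.96 Å for C7-O1 at the transition state of the endo para path. Next stands 2.05 Å for C7-C6 and 2.01 Å for C9-O1 at the transition state of the endo meta path. Then there is 2.08 Å for C9-C6 and 1.99 Å for C7-O1 at the transition state of the exo para path, and beside it 2.07 Å for C7-C6 and 2.04 Å for C9-O1 at the transition state of the exo meta path.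

How high are these saddle points? Unless something else is named, barriers are counted from the separated molecules and given in electronic energy, in the gas phase, at ωB97M-V/def2-TZVP//B3LYP-D3(BJ)/def2-SVP. You begin with a barrier of 21.3 kcal/mol in electronic energy above the separated molecules at ωB97M-V/def2-TZVP//B3LYP-D3(BJ)/def2-SVP in the gas phase on the endo para path. Next comes a barrier of 24.1 kcal/mol in electronic energy above the separated molecules at ωB97M-V/def2-TZVP//B3LYP-D3(BJ)/def2-SVP in the gas phase on the endo meta path. Then comes a barrier of 22.7 kcal/mol in electronic energy above the separated molecules at ωB97M-V/def2-TZVP//B3LYP-D3(BJ)/def2-SVP in the gas phase on the exo para path. The fourth path has a barrier of 23.6 kcal/mol in electronic energy above the separated molecules at ωB97M-V/def2-TZVP//B3LYP-D3(BJ)/def2-SVP in the gas phase on the exo meta path.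

Now the verdict on endo against exo, within the para pairing. The endo para path is favoured over the exo para path, of the paths computed. In numbers, from the endo para path to the exo para path the barrier in electronic energy above the separated molecules at ωB97M-V/def2-TZVP//B3LYP-D3(BJ)/def2-SVP in the gas phase goes up by 1.4 kcal/mol, from 21.3 kcal/mol to 22.7 kcal/mol. And across all four? The lowest barrier in electronic energy above the separated molecules at ωB97M-V/def2-TZVP//B3LYP-D3(BJ)/def2-SVP in the gas phase in the series is 21.3 kcal/mol, on the endo para path. The four barriers span a range of 2.8 kcal/mol between the lowest and the highest value of the barrier in electronic energy above the separated molecules at ωB97M-V/def2-TZVP//B3LYP-D3(BJ)/def2-SVP in the gas phase in the series.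

What about the pairing, with the endo shape held fixed? The barrier in electronic energy above the separated molecules at ωB97M-V/def2-TZVP//B3LYP-D3(BJ)/def2-SVP in the gas phase on the endo meta path, 24.1 kcal/mol, is higher than that on the endo para path, 21.3 kcal/mol. And inside the meta pairing, the barrier in electronic energy above the separated molecules at ωB97M-V/def2-TZVP//B3LYP-D3(BJ)/def2-SVP in the gas phase on the exo meta path, 23.6 kcal/mol, and that on the endo meta path, 24.1 kcal/mol, are about the same.

What sets the transition states apart? For the next step, the charges are IAO charges and the bond orders are of Wiberg's kind, in the IAO basis, at B3LYP-D3(BJ)/def2-SVP. Start with the ends of the diene. On the endo para path they carry -0.29 e on C9 at the transition state of the endo para path and -0.12 e on C7. On the endo meta path they carry -0.29 e on C7 at the transition state of the endo meta path and -0.12 e on C9. Turn to the aldehyde, and the endo para path has 0.18 e on C6 at the transition state of the endo para path and -0.43 e on O1.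

Where along its path does each saddle point stand? The transition state is central in all four paths. And where do the products lie? The calculation places them in rising order of the reaction energy in electronic energy between the separate, relaxed molecules of the two sides at ωB97M-V/def2-TZVP//B3LYP-D3(BJ)/def2-SVP in the gas phase: the endo meta path, -32.4 kcal/mol, and the exo meta path, -32.3 kcal/mol, and the exo para path, -31.5 kcal/mol, and the endo para path, -31.4 kcal/mol, about the same. Within each pairing, the gap between the endo and exo products can only come from the conformers computed.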